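`FC(F)(F)[C:3]1=[N:2][C@@H:1](c2ccncc2)[CH2:9]1`

A trifluoromethyl group sits on C3 and a pyridine ring on C1, and those are the two groups a synthetic chemist spots at once. The pyridine ring is attached through the carbon opposite its nitrogen. C1 also holds one hydrogen, and with N2 and C9 as its other neighbours it is a stereocentre as drawn. C9 is a plain methylene between C1 and C3, and C3 is tied to N2 by a double bond. The reactant is a four-membered ring with one carbon-nitrogen double bond in it. The reaction as drawn is `FC(F)(F)[C:3]1=[N:2][C@@H:1](c2ccncc2)[CH2:9]1>>FC(F)(F)[C:3](/[N:2]=[CH:1]/c1ccncc1)=[CH2:9]`. As drawn, from left to right, this step is a four-electron ring opening of a 1-azetine.

One bond breaks in the drawing: C9-C1. Around it the other ring bonds rearrange. C9-C3 rises to a double bond, N2-C1 rises to a double bond, and C3-N2 drops to a single bond. Read across the right-hand side, C9, C3, N2 and C1 form an open chain with two double bonds, the trifluoromethyl group still on C3 and the pyridine ring still on C1. C3 keeps its three neighbours on both sides: the trifluoromethyl carbon, N2 and C9. C1 holds three neighbours on the right-hand side, and the stereocentre is gone. Neither group has a bond that changes in the drawing.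

Throughout, barriers are counted from the minimum at the reactant end of the path; unless something else is named they are given in electronic energy, in the gas phase, at B3LYP-D3(BJ)/def2-SVP. Here, by bond order is meant the Wiberg bond order in the IAO basis.

The bond to watch is C9-C1, which joins the methylene to the carbon bearing the pyridine ring. At 24% of the stretch of the path in which the bonds change the electronic energy at B3LYP-D3(BJ)/def2-SVP in the gas phase is 23.6 kcal/mol above the minimum at the reactant end of the path, with C9-C1 at 1.96 Å (bond order 0.75).

Where does the transition state lie? The transition state comes at 38% of the stretch of the path in which the bonds change.

How high does it stand? The step has a 27.1 kcal/mol barrier in electronic energy above the minimum at the reactant end of the path at B3LYP-D3(BJ)/def2-SVP in the gas phase. Beside it stands a 31.4 kcal/mol barrier in electronic energy above the minimum at the reactant end of the path at ωB97M-V/def2-TZVP//B3LYP-D3(BJ)/def2-SVP in the gas phase.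

How far has the bond change come at that saddle point? Judged by how far the bond change has come at the transition state, 44% (under 40% early, over 60% late), the transition state is central; the per cent of the stretch says where it lies on the way, which is another measure.

And where on the stretch does C9-C1 reach the middle of its change? C9-C1 is half changed at 42% of the stretch of the path in which the bonds change. The path has a single stage.

Beyond the transition state, C9 and C1 are the atoms to look at again. At 94% of the stretch of the path in which the bonds change the electronic energy at B3LYP-D3(BJ)/def2-SVP in the gas phase is 6.7 kcal/mol above the minimum at the reactant end of the path, with C9-C1 at 2.54 Å (bond order 0.12). The point at 94% of that stretch is not the path's end: its energy stands 19.7 kcal/mol above the minimum at the product end of the path. The step comes with a reaction energy of -13.0 kcal/mol in electronic energy between the minima at the two ends of the path at B3LYP-D3(BJ)/def2-SVP in the gas phase.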